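Let us start with the drawing, and write the whole step on the board: `Cl[C:2]#[N+:5][N-:1]c1ccccc1.c1cc(C[C:7]#[CH:8])co1>>Cl[c:2]1[n:5][n:1](-c2ccccc2)[c:7](Cc2ccoc2)[cH:8]1`

On the left we have a chain of three atoms, C2, N5 and N1. C2 carries the chlorine, N1 carries the phenyl ring, and N5 sits between them with no group of its own. C2 and N5 share a triple bond as drawn, N5 bears a formal positive charge, and N1 bears a formal negative charge. In the second partner, C7 and C8 share the triple bond. C8 is the terminal carbon with its hydrogen, and C7 carries a methylene group that leads on to a furan ring.

As drawn, from left to right, this step is a 1,3-dipolar cycloaddition of a nitrile imine to an alkyne.

On the right, the chlorine stays on C2, the phenyl ring on N1, the methylene group on C7 and the hydrogen on C8. The product holds a new ring of five atoms. Its members are C2, N5, N1, C7 and C8. That leaves N5 as the one ring member with no group on it. The furan ring and the phenyl ring stand outside the new ring, and neither holds a reacting atom. Two bonds form to close it: C2-C8 joins the chlorine-bearing carbon to the terminal carbon of the alkyne, and N1-C7 joins the phenyl-bearing nitrogen to the carbon with the methylene group.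

These two new bonds are what we want to watch along the path, so we fix our terms on the board. Unless something else is named, an energy here is an electronic energy at B3LYP-D3(BJ)/def2-SVP in the gas phase, and a barrier is counted from the complex of the two partners. For the bonds, the bond orders are of Wiberg's kind, in the IAO basis.

Our eyes go to the pairs C2 with C8 and N1 with C7. 1% into the stretch of the path in which the bonds change, the electronic energy at B3LYP-D3(BJ)/def2-SVP in the gas phase stands at 5.9 kcal/mol above the complex of the two partners; C2-C8 is 2.53 Å long (bond order 0.09), N1-C7 is 2.82 Å long (0.05).

Where does the transition state lie? The transition state lies at 15% of the stretch of the path in which the bonds change.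

How high does it stand? The calculation gives a barrier in electronic energy above the complex of the two partners at B3LYP-D3(BJ)/def2-SVP in the gas phase that comes to 7.2 kcal/mol. Beside it stands a barrier in electronic energy above the complex of the two partners at ωB97M-V/def2-TZVP//B3LYP-D3(BJ)/def2-SVP in the gas phase that comes to 10.3 kcal/mol.

How far have the forming bonds come at that point? The two forming bonds have made 13% of their change in bond order at the transition state, on average: by that measure (under 40% early, over 60% late) it is early; where it lies on the way, in per cent of the stretch, is another measure. The path runs in one stage.

Now we return to C2-C8 and N1-C7 on the board. 24% into the stretch of the path in which the bonds change, the electronic energy at B3LYP-D3(BJ)/def2-SVP in the gas phase stands at 6.1 kcal/mol above the complex of the two partners; C2-C8 is 2.13 Å long (bond order 0.36), N1-C7 is 2.60 Å long (0.20). The point at 24% of that stretch is not the path's end: its energy stands 110.3 kcal/mol above the minimum at the product end of the path. For the step as a whole we note a reaction energy in electronic energy between the minima at the two ends of the path at B3LYP-D3(BJ)/def2-SVP in the gas phase that comes to -104.2 kcal/mol.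

Do the two new bonds change together or one after the other? Along the path C2-C8 changes before N1-C7. C2-C8 is half changed at 37% of the stretch of the path in which the bonds change, and N1-C7 is half changed at 61% of that stretch.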